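The ring in which the bonds change has six atoms at the saddle point, in the shape of a boat, and all six can be found in the reaction as drawn: `CS[C:7]([CH2:4][CH2:3][CH:8]=[CH2:5])=[CH2:9]>>CS[C:7](=[CH2:4])[CH2:9][CH2:5][CH:8]=[CH2:3]`. Going round, they are C3, C4, C7, C9, C5 and C8.

The step drawn here, read from left to right, is a Cope rearrangement.

What is the starting molecule? It is an open chain of six carbons, running C9, C7, C4, C3, C8, C5, with a double bond at each end of the chain. C7-C9 is one of these double bonds and C5-C8 is the other. Between them lie three single bonds, and C3-C4 is the one in the middle.

Which bonds are made and lost? One bond forms and one breaks. C5-C9 forms and joins the two ends of the chain. C3-C4 breaks and opens the chain at its middle. Around the ring, the double bonds move as well: C8-C3 rises to a double bond, C4-C7 rises to a double bond, C5-C8 drops to a single bond, and C7-C9 drops to a single bond.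

What comes out? Again an open chain of six carbons, now running C4, C7, C9, C5, C8, C3, with a double bond at each end. Stripped of labels, the product `C=CCCC(=C)SC` reads exactly as the reactant `C=CCCC(=C)SC`. The atoms have changed places in the chain, and the plain structure is the same on both sides.

What does the step carry at its reacting atoms? The six atoms fall into two stretches of three carbons: C4, C7, C9 on one side and C3, C8, C5 on the other. C7, the middle atom of the one stretch, bears a methylthio group, with sulfur bound directly to the ring atom and a methyl group on the sulfur. That group stays on C7 from reactant to product. C8, the middle atom of the other stretch, bears one hydrogen. C3, C4, C5 and C9 are methylene carbons with two hydrogens each, on both sides of the reaction.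

Energies are electronic, at B3LYP-D3(BJ)/def2-SVP in the gas phase, counted from the minimum at the reactant end of the path; how far a bond has come means the share made of its change in Wiberg bond order between the path's two ends. 37.1 kcal/mol is the barrier, -0.7 kcal/mol the reaction energy. The saddle point has C5-C9 at 2.15 Å (bond order 0.44) and C3-C4 at 2.12 Å (bond order 0.47).

At the saddle point the two forming and breaking bonds have come 49% of their way on the mean; its class, 509 steps computed alike, has a median of 49%, with eight of ten from 47% to 53%: this step lies inside that span. Up to a reaction energy of -2.0 kcal/mol, their median, these steps make up the half with the lower reaction energies, with saddle points at a median of 48%; the other half at 50%: in this class the bonds have come less far at the saddle points of the steps with the lower reaction energies; this step is of the half with the higher reaction energies. Beside two other classes computed alike, from the most downhill on, each with its median reaction energy and the median of how far the bonds have come at its saddle points: 3,848 steps of the kind a Diels-Alder reaction: -34.9 kcal/mol, 35%; 36 steps of the kind a transfer of two hydrogens from an amine borane to an imine: -19.1 kcal/mol, 38%; this step's own class, 509 steps: -2.0 kcal/mol, 49%. A next step of this step's class has 4 points to allow for around the class's median: eight of ten or more of its steps keep within that; less far the lower that next step's reaction energy.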